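Which bonds change in the step `COC(=O)[C@@:8]12C[C@@H](Cl)[C@@H:2]([CH:1]=[CH:7]1)[O:3][C:4]2=O>>COC(=O)[C:8]1=[CH:7][CH:1]=[CH:2][C@H](Cl)C1.O=[C:4]=[O:3]`, and between which labelled atoms? The step drawn here, read from left to right, is a retro-Diels-Alder loss of carbon dioxide from the bicyclic adduct of a 2-pyrone and an alkene.

The bridgehead C8 carries a methyl ester group and is bonded to the ring carbonyl carbon C4, to the alkene carbon C7 and to a methylene carbon. The bridgehead C2 carries one hydrogen and is bonded to O3, to the alkene carbon C1 and to a carbon bearing chlorine, the neighbour of that methylene carbon. Three two-atom bridges join C8 and C2: C7 and C1 with their double bond; C4 and O3, the lactone link, with a carbonyl oxygen on C4; and the methylene carbon with the chlorine-bearing carbon. Two bonds break, C8-C4 and C2-O3, and this frees C4 and O3 as carbon dioxide, in which O3-C4 rises to a double bond. C7-C1 drops to a single bond, and C8-C7 and C1-C2 each rise to a double bond in the remaining six-membered carbon ring. C8 now bears the ester group as an alkene carbon, and C2 is an alkene carbon with one hydrogen.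

In this class one molecule passes through the saddle point; its barriers here are measured from the reactant at its lowest located minimum, at B3LYP-D3(BJ)/def2-SVP, gas phase, on that level's own geometries and harmonic frequencies. To the electronic barrier is added the change in zero-point energy, the energy that a molecule's vibrations keep even at absolute zero. For this step the calculation gives 28.7 kcal/mol in electronic energy and 26.4 kcal/mol with zero-point energy: its correction is -2.3 kcal/mol. 413 steps counted for the class: a median correction of -2.6 kcal/mol, four in five between -2.7 kcal/mol and -2.4 kcal/mol; this step's correction lies over that range. With only the electronic barrier of a further step in hand: take off 2.6 kcal/mol, keep 0.2 kcal/mol as margin; at least four of five counted steps lay inside. Here: 28.7 kcal/mol less 2.6 kcal/mol leaves 26.1 kcal/mol, against 26.4 kcal/mol computed: 0.3 kcal/mol apart, outside the margin. On the same geometries the more reliable ωB97M-V/def2-TZVP gives this step an electronic barrier of 36.0 kcal/mol.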